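Take `C[C@H]1N[CH2:8]/[C:1]1=[N:12]\[OH:11]>>C[C@@H](N[CH3:8])[C:1]#[N+:12][O-:11]` as the first reaction and `C[C:5]1(C)[C:2](=O)[N:13]1[C:6](N)=O>>C[C:5](C)([C:6](N)=O)[N:13]=[C:2]=O` as the second reaction. Which has the higher barrier, the oxime on a four-membered ring that opens to a nitrile oxide or the three-membered lactam that opens to an isocyanate, and how far apart do the two stand in electronic energy and in free energy?

Nothing here goes on trust, so begin with what anyone can count on the drawings. The first reaction starts from a ring of four atoms: three carbons and one nitrogen. The ring nitrogen carries a hydrogen and stands between C8, a methylene carbon, and a ring carbon that bears a methyl group. That carbon is bonded in turn to C1, the fourth ring atom. C1 carries the oxime group: a double bond to N12, a single bond from N12 to O11, and H11 on the oxygen. Hydrogens in this molecule sit on the methyl group, on the ring carbon that bears it, on C8, on the ring nitrogen and on O11.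

Now the product, atom by atom. O11-H11 breaks and C8-H11 forms: H11 has moved from the oxygen to C8. C8-C1 breaks, so the ring is open. C8 stays bonded to the nitrogen and ends as a methyl group on it, and that nitrogen is now a secondary amine in an open chain. The chain runs on through the methyl-bearing carbon to C1. There C1-N12, a double bond in the reactant, is drawn as a triple bond, with a formal positive charge on N12 and a formal negative charge on O11. Those two charges cancel, and the reactant as drawn has none. What was not there at the start is the nitrile oxide end and the methyl group on nitrogen.

The second reaction starts from a ring of three atoms: C5, C2 and N13. C5 bears two methyl groups. C2 is a carbonyl carbon bonded to N13, and that makes the ring a lactam. N13 also carries C6, the carbon of a carboxamide group with an amino end. Hydrogens in this molecule sit on the two methyl groups and on that amino end, and each of those bonds stays as drawn. In the product, C5-C2 breaks and N13-C6 breaks, while C5-C6 forms: the carboxamide group has moved from N13 to C5. N13-C2 rises to a double bond, and C2 keeps its oxygen, which leaves an isocyanate group on C5. C5 still holds N13 and both methyl groups. The drawing carries no formal charge on either side.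

Side by side, the two drawings share a plan that can be checked by counting: two bonds break and one forms in each, a ring opens through a carbon-carbon bond in each, and each ends with a carbon joined to nitrogen by a multiple bond. They part in what travels: a hydrogen in one drawing, a carboxamide group in the other. At the atoms whose bonds change, one or more of the bonds that form or break in the first reaction end at a hydrogen atom, in the second reaction none does; both start from one molecule and end as one; the two are paired because their electronic barriers lie within 5.0 kcal/mol, their heavy atoms within three, they share no molecule and are not of one class.

All barriers here stand at ωB97M-V/def2-TZVP on geometries from B3LYP-D3(BJ)/def2-SVP in the gas phase; each barrier is counted from the minimum at the reactant end of the path. Zero-point and thermal terms come from a frequency calculation at B3LYP-D3(BJ)/def2-SVP, at 298.15 K. For the first reaction, in kcal/mol: 65.3 in electronic energy, 61.7 with zero-point energy, 61.4 as an enthalpy, 61.9 as a free energy (harmonic, 1 atm), 61.9 as a free energy (low modes after Grimme, 1 M). For the second reaction, in kcal/mol: 62.2 in electronic energy, 60.4 with zero-point energy, 59.9 as an enthalpy, 61.5 as a free energy (harmonic, 1 atm), 61.2 as a free energy (low modes after Grimme, 1 M). From 1 atm to 1 M neither free-energy barrier moves: in each reaction one species becomes one saddle point. Apart from the standard state, the last step moves the first reaction's barrier by 0.0 and the second's by -0.3 kcal/mol: the low modes' treatment after Grimme.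

The first reaction's barrier is the higher by 3.1 kcal/mol in electronic energy; in free energy (low modes after Grimme, 1 M) no more than 1.0 kcal/mol lies between the two. Zero-point energy changes the first reaction's barrier less the second's by -1.8, the step to enthalpy by +0.2, the step to free energy by -1.1 and the last step by +0.3 kcal/mol: -2.4 kcal/mol in all, from +3.1 kcal/mol in electronic energy to +0.7 kcal/mol in free energy (low modes after Grimme, 1 M); a plus raises the first reaction's barrier against the second's. Of the four steps zero-point energy moves the gap most; in 74 of every 100 pairs of this kind (a hydrogen at the changing bonds in one reaction alone; both from one molecule to one) chosen as this one is, computed alike, in which one step leads at all, the same step leads. Adding zero-point energy moves the first reaction's barrier by -3.6 and the second reaction's by -1.8 kcal/mol: the first reaction's step is the lower.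

On the drawing of the oxime, O11-H11 sits at the tip of the group, on the oxygen beyond N12, outside the ring. As drawn, the first reaction starts with eight bonds to hydrogen, the second with eight. Above 2,500 cm-1 the first reaction has eight modes in the reactant and seven at the saddle point, the second eight and eight; in both the first count equals the number of bonds to hydrogen atoms; in the first reaction one bond to hydrogen breaks, O11-H11, and one such mode is missing at the saddle point; in the second reaction none breaks and none is missing. The first reaction's zero-point step has -5.3 from the modes above 2,500 cm-1 and +1.7 kcal/mol from all other modes together, the second's 0.0 and -1.8 kcal/mol: the part of the modes above 2,500 cm-1 is the lower in the first reaction. As in 79 of 100 pairs of this kind, the reaction with a hydrogen among the atoms whose bonds form or break has the lower zero-point step; this share is counted over all pairs of the kind, and asks only which zero-point step is the lower. Stretches of bonds to hydrogen make up the modes above 2,500 cm-1; the first reaction's saddle point has one such stretch fewer than the reactant, that of the bond to hydrogen that breaks, and that stretch's zero-point energy comes off the barrier; all other modes together close again 3.5 kcal/mol of the gap of 5.3 kcal/mol that the modes above 2,500 cm-1 put between the two zero-point steps.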